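`CCC[CH2:3][S:9][S@@:1](C)=[O:7]`

Take the ring of five reacting atoms in which the bonds change, H3, C3, S9, S1 and O7, and read it from the reaction as drawn: `CCC[CH2:3][S:9][S@@:1](C)=[O:7]>>CCC[CH:3]=[S:9].C[S:1][OH:7]`. As drawn, from left to right, this step is a syn elimination of a thiosulfinate over five centres, giving a thiocarbonyl compound and a sulfenic acid. What do you have on the left? One molecule, the thiosulfinate: a four-carbon chain ends at C3, C3 is bound to S9, and S9 is bound to S1, which holds O7 by a double bond. And on the right? Two molecules: the thiocarbonyl compound, with S9 doubly bound to C3 at the end of the four-carbon chain, and the sulfenic acid, in which S1 holds O7 and O7 holds the former H3. Which bond is new? H3-O7 forms. Which bonds are gone? H3-C3 breaks, and S9-S1 breaks. Two further changes stand in the drawing: C3-S9 rises to a double bond, and S1-O7 drops to a single bond. What sits at the reacting atoms? C3 carries a propyl chain, S1 carries a methyl group, and S1 is drawn as a stereocentre in the reactant. The class is one in which one molecule becomes two; the level is B3LYP-D3(BJ)/def2-SVP in the gas phase, for geometries and harmonic frequencies too; both reaction energies are taken between the separate, relaxed molecules of the two sides, the reactant side's energy being taken off the product side's. The correction of this step is -2.8 kcal/mol: its reaction energy is 17.3 kcal/mol in electronic energy and 14.5 kcal/mol with zero-point energy. Every vibration keeps some energy even at absolute zero, its zero-point energy; one molecule ends as two, so some vibrations have turned into free motion, and the product side holds less zero-point energy. Class aside, over 8,144 computed steps in which one molecule becomes two, none larger than 24 non-hydrogen atoms, the corrections centre on a median of -3.8 kcal/mol, with four in five between -5.0 kcal/mol and -2.4 kcal/mol; for a step whose class is not counted, that gives: electronic reaction energy less 3.8 kcal/mol, margin 1.4 kcal/mol. For the 83 steps counted in this class alone the correction has a median of -2.5 kcal/mol and spans -2.8 kcal/mol to -2.0 kcal/mol in four cases of five; this step's own correction lies at the lower end of that range. For a further step of the class: take 2.5 kcal/mol off its electronic reaction energy to obtain the one with zero-point energy; margin 0.5 kcal/mol (how far that range reaches from its median); neither margin says how accurate a reaction energy is at this level: each measures the spread of the correction. The coarser rule, worked on this step, gives 13.5 kcal/mol where the calculation has 14.5 kcal/mol: 1.0 kcal/mol apart, inside the coarser rule's margin of 1.4 kcal/mol. With the class's median instead, 17.3 kcal/mol less 2.5 kcal/mol makes 14.8 kcal/mol, 0.3 kcal/mol away from the computed 14.5 kcal/mol, inside the class's margin of 0.5 kcal/mol; here the class's rule comes nearer.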